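A: Start from the reactant as drawn, `[H]/N=[C:9](\[C:8](=O)O)[C:1](=[O:7])[NH2:3]`. C9 is the imine carbon. It bears two carbonyl groups: the carboxylic acid carbon C8 on one side, the amide carbon C1 on the other. C1 carries the oxygen O7 and the amino nitrogen N3.

B: And the products?

A: `O=[C:8](O)[NH2:3]` and `N=[C:9]=[C:1]=[O:7]`. In the first of them N3 sits on C8. So the amino group leaves C1 and ends on the acid carbon, while the acid carbon leaves C9.

B: Bond by bond, please.

A: C8-N3 forms. C8-C9 breaks, and C1-N3 breaks. What remains is a chain of nitrogen, C9, C1 and O7, and in the drawing C1-C9 rises to a double bond.

B: Which atoms take part at the saddle point?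

A: C1, N3, C8 and C9. At the transition state the reacting atoms form a ring of four atoms: N3 bridges from C1 to C8, and C9 links the two carbons.

B: One molecule goes in, two fragments come out. How high is the barrier for that, and what does the step cost from end to end?

A: A convention before any number: unless something else is named, an energy here is an electronic energy at B3LYP-D3(BJ)/def2-SVP in the gas phase, and a barrier is counted from the minimum at the reactant end of the path. The geometries of the saddle point and of the minima on both sides were optimised at that level, and every other level is a single point on them. For the climb the calculation finds a barrier of 77.8 kcal/mol in electronic energy above the minimum at the reactant end of the path at B3LYP-D3(BJ)/def2-SVP in the gas phase.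

B: And the end-to-end energy there?

A: The computed path has a reaction energy in electronic energy between the minima at the two ends of the path at B3LYP-D3(BJ)/def2-SVP in the gas phase that comes to 46.2 kcal/mol.

B: Then the question is how the number differs from level to level. Take the same name without its dispersion term, same basis set.

A: That single point yields a barrier of 78.3 kcal/mol in electronic energy above the minimum at the reactant end of the path at B3LYP/def2-SVP//B3LYP-D3(BJ)/def2-SVP in the gas phase. As for the shift, set against B3LYP-D3(BJ)/def2-SVP, B3LYP/def2-SVP//B3LYP-D3(BJ)/def2-SVP moves the barrier, counted from the minimum at the reactant end of the path, by 0.5 kcal/mol, which counts as about the same, both in electronic energy in the gas phase. Its end-to-end value is a reaction energy in electronic energy between the minima at the two ends of the path at B3LYP/def2-SVP//B3LYP-D3(BJ)/def2-SVP in the gas phase that comes to 44.4 kcal/mol.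

B: Next the two levels with the other basis set.

A: One of them has a barrier of 80.2 kcal/mol in electronic energy above the minimum at the reactant end of the path at M06-2X/def2-TZVP//B3LYP-D3(BJ)/def2-SVP in the gas phase. Set against B3LYP-D3(BJ)/def2-SVP, M06-2X/def2-TZVP//B3LYP-D3(BJ)/def2-SVP raises the barrier, counted from the minimum at the reactant end of the path, by 2.3 kcal/mol, both in electronic energy in the gas phase. With it comes a reaction energy in electronic energy between the minima at the two ends of the path at M06-2X/def2-TZVP//B3LYP-D3(BJ)/def2-SVP in the gas phase that comes to 49.6 kcal/mol.

B: And the remaining one?

A: There the step has a barrier of 80.6 kcal/mol in electronic energy above the minimum at the reactant end of the path at ωB97M-V/def2-TZVP//B3LYP-D3(BJ)/def2-SVP in the gas phase. This single point also has a reaction energy in electronic energy between the minima at the two ends of the path at ωB97M-V/def2-TZVP//B3LYP-D3(BJ)/def2-SVP in the gas phase that comes to 49.9 kcal/mol.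

B: What is its shift against the geometry's own level?

A: Set against B3LYP-D3(BJ)/def2-SVP, ωB97M-V/def2-TZVP//B3LYP-D3(BJ)/def2-SVP raises the barrier, counted from the minimum at the reactant end of the path, by 2.8 kcal/mol, both in electronic energy in the gas phase.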